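In `Cl[C:5]#[N+:4][N-:6]c1ccccc1.FC(F)(F)[C:3]#[N:7]>>FC(F)(F)[c:3]1[n:6](-c2ccccc2)[n:4][c:5](Cl)[n:7]1`, two bonds have to be made, C5-N7 and N6-C3. No bond is drawn as broken outright. As drawn, from left to right, this step is a 1,3-dipolar cycloaddition of a nitrile imine to a nitrile.

The nitrile imine `Cl[C:5]#[N+:4][N-:6]c1ccccc1` is an open three-atom chain of C5, N4 and N6. C5 carries a chlorine atom and is joined to N4 by the triple bond of the drawing. N4 bears the formal positive charge, and its neighbour N6 bears the formal negative charge and a phenyl ring. The nitrile `[N:7]#[C:3]C(F)(F)F` has a trifluoromethyl group on C3, while N7, at the other end of its triple bond, carries no substituent and no formal charge. The drawing fixes the orientation of the addition: the chlorine-bearing end of the chain meets the nitrogen of the nitrile, and the phenyl-bearing end meets the carbon that bears the trifluoromethyl group.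

The product side is one molecule, `FC(F)(F)[c:3]1[n:7][c:5](Cl)[n:4][n:6]1-c1ccccc1`, drawn with no formal charge and built on a five-membered ring of three nitrogen atoms and two carbon atoms. The ring atoms run C3, N7, C5, N4, N6 and back to C3, and C3, C5 and N6 are the three that bear a substituent. Written with alternating bonds, the ring has its two double bonds at C5-N4 and N7-C3.

One set of geometries, optimised at B3LYP-D3(BJ)/def2-SVP, serves both levels; by reaction energy is meant the difference between the separate, relaxed molecules of the two sides; all energies are electronic energies in the gas phase. The reaction energy of this step is -90.9 kcal/mol at M06-2X/def2-TZVP, -94.2 kcal/mol at ωB97M-V/def2-TZVP: a shift of -3.3 kcal/mol. Among the 63 steps counted for this class, the same change of level shifts the reaction energy by -2.6 kcal/mol in the median, by -3.4 kcal/mol to -1.9 kcal/mol in eight of ten; among those counted, this step lies inside that span. For a further step of this class, take 2.6 kcal/mol off its reaction energy at M06-2X/def2-TZVP to estimate the one at ωB97M-V/def2-TZVP, allowing 0.8 kcal/mol, that span's farthest reach from its median; the margin tells how well the one level can stand in for the other in this class, not how accurate either is. Applied to this step, the rule turns -90.9 kcal/mol into -93.5 kcal/mol (less 2.6 kcal/mol), where ωB97M-V/def2-TZVP gives -94.2 kcal/mol; 0.7 kcal/mol apart, inside the margin.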